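In `C1CCC([C:6]2([N+:2](=[O:9])[O-:1])CCC[CH2:3]2)C1>>[O:9]=[N:2][OH:1].C1CCC([C:6]2=[CH:3]CCC2)C1`, with H3-O1 to be made and H3-C3 and C6-N2 to be broken, how far does the barrier depend on the kind of calculation, and what allowance does a next step of this class need?

As drawn, from left to right, this step is a five-centre loss of nitrous acid from a nitroalkane.

Start with the reactant, a nitroalkane built on a five-membered carbon ring. C6 and C3 are neighbours in that ring, joined by a single bond, and three methylene groups complete it. C6 bears the nitro group through C6-N2 and also a cyclopentyl ring, and it carries no hydrogen. C3 is a methylene carbon, and H3 is one of its two hydrogens. In the nitro group, N2 has a formal positive charge and a double bond to O9, while O1 is singly bonded to N2 and has the formal negative charge. Two molecules come out of the step. One is nitrous acid, where O1 now bears the former H3 and N2 has lost its formal charge. The other is a cyclopentene ring with C3-C6 risen to a double bond, C3 now bearing one hydrogen and C6 bearing the cyclopentyl ring as its only substituent.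

Geometries from B3LYP-D3(BJ)/def2-SVP; on them electronic energies in the gas phase, barriers from the reactant at its lowest located minimum.

This step's barrier is 43.8 kcal/mol at M06-2X/def2-TZVP and 42.2 kcal/mol at ωB97M-V/def2-TZVP: it moves by -1.6 kcal/mol.

For that change the class's median is -1.5 kcal/mol over 94 steps computed alike; eight of ten lie between -1.8 kcal/mol and -1.0 kcal/mol; this step lies inside that span.

Take the barrier at M06-2X/def2-TZVP of a next step computed alike and add the median of its class; the barrier at ωB97M-V/def2-TZVP should lie within 0.5 kcal/mol of that: among the steps counted the allowance covered eight of ten or more.

Before anything is added, this step's two barriers stand 1.6 kcal/mol apart; adding the median gives 42.3 kcal/mol and leaves 0.1 kcal/mol: within the allowance.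

This step is one of the 94 steps counted.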